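All that lies open to a forecaster at the outset is the drawing, `[CH3:6][OH:1].CC(C)C[C:7](C1CC1)=[O:5]>>[CH2:6]=[O:1].CC(C)C[C@@H:7](C1CC1)[OH:5]`, along with the list of bonds that change; energies, lengths and charges stay hidden. As drawn, from left to right, this step is an uncatalysed transfer of two hydrogens from an alcohol to a carbonyl group. Partner A is `[CH3:6][OH:1]`, which bears O1, H1, C6 and H6, and partner B is `CC(C)C[C:7](=[O:5])C1CC1`, which bears O5 and C7. Read off the drawing, H6-C6 and O1-H1 break, and H6-C7 and H1-O5 form. C6-O1 rises to a double bond, and C7-O5 drops to a single bond. C7 bears a cyclopropyl group and an isobutyl group.

From these structures the forecaster reasoned that both hydrogens should be in flight at once. It reasoned that no metal or acid would polarise the carbonyl group at C7. The forecaster expected C7 to be only weakly electrophilic and C6 to be a poor source of hydride. It judged that a direct transfer between two neutral molecules should be costly. The cyclopropyl group on C7 was expected to nudge the barrier upward. The forecaster expected the step to be endothermic, and it reasoned that this should pull the transition state toward the product side. The forecaster pictured the two carbon-hydrogen distances stretched roughly equally. It expected H1 to lag slightly and to stay nearer O1 than O5. It guessed one figure for the barrier, and it guessed one distance each for H6-C7 and O1-H1. The forecaster concluded that a nearly synchronous transfer would offset the pull of the endothermicity, and it judged that the transition state would be central.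

The calculation takes up the energy of the step at this point. Unless something else is named, an energy here is an electronic energy at B3LYP-D3(BJ)/def2-SVP in the gas phase, and a barrier is counted from the complex of the two partners. For the passage of both hydrogens, the calculation gives a barrier of 35.9 kcal/mol in electronic energy above the complex of the two partners at B3LYP-D3(BJ)/def2-SVP in the gas phase. The blind forecast of 41.0 kcal/mol for the barrier in electronic energy above the complex of the two partners at B3LYP-D3(BJ)/def2-SVP in the gas phase came out 5.1 kcal/mol too high. Beside that climb stands a reaction energy in electronic energy between the minima at the two ends of the path at B3LYP-D3(BJ)/def2-SVP in the gas phase that comes to 16.3 kcal/mol.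

The geometry comes next. The transition state carries a single imaginary frequency of 1353i cm-1, and the path runs in one stage. At C6 the optimised structure shows H6-C6 at 1.11 Å at the reactant end of the path and H6-C6 at 1.34 Å at the transition state. Around C7 the calculation has H6-C7 at 1.11 Å at the product end of the path and H6-C7 at 1.35 Å at the transition state. The forecast of 1.40 Å for H6-C7 came out 0.05 Å too long, which counts as a hit. Between the oxygens, the structure at O1 has O1-H1 at 0.97 Å at the reactant end of the path and O1-H1 at 1.27 Å at the transition state. The forecast of 1.15 Å for O1-H1 came out 0.12 Å too short. At O5 the computed path has H1-O5 at 0.97 Å at the product end of the path and H1-O5 at 1.13 Å at the transition state.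

The electrons are the remaining question. Here the charges are IAO charges and the bond orders are of Wiberg's kind, in the IAO basis. The bond order of O1-H1 at the transition state, 0.36, is smaller than that of H6-C6, 0.48. The bond order of H1-O5 at the transition state, 0.51, is larger than that of H6-C7, 0.45. The heavy atoms of the two carbonyl ends show a C6-O1 bond order of 1.36 at the transition state and a C7-O5 bond order of 1.23. Charge shifts as well, with -0.16 e on C6 at the reactant end of the path and 0.01 e on C6 at the transition state. At the other carbon stand 0.39 e on C7 at the reactant end of the path and 0.27 e on C7 at the transition state. Between the molecules, partner A has given up 0.17 e of charge at the transition state, and partner B has taken up 0.17 e of charge at the transition state. Among the frontier orbitals, the gap from the HOMO of partner A to the LUMO of partner B, 6.8 eV, is smaller than the gap from the HOMO of partner B to the LUMO of partner A, 8.1 eV.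

Set side by side, H6-C7 stands at 48% of its change in bond order at the transition state, and H6-C6 stands at 50% of its change in bond order. At the transition state, H6-C6 and H6-C7 are about equally far along. On the oxygen side, H1-O5 stands at 59% of its change in bond order at the transition state, and O1-H1 stands at 59% of its change in bond order. H1-O5 and O1-H1 are about equally far along at the transition state. The forecast that H1 would lag and stay nearer O1 does not hold: H1 is further along than H6 and lies nearer O5. On average the four forming and breaking bonds stand at 54% of their change in bond order at the transition state, with a synchronicity of 0.94 at the transition state. The blind forecast that the transition state would be central holds: the transition state is central.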